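The question: how high is the barrier of the step `CN(C)/[CH:7]=[CH:8]/[CH:3]=[CH2:2].N#C[C:9]#[CH:4]>>CN(C)[C@H:7]1[CH:8]=[CH:3][CH2:2][C:9](C#N)=[CH:4]1`, and what does its transition state look like?

Before any calculation, a forecaster could see the two structures, the bonds that change, the level, the medium and what was asked, and it could see no number from the calculation. The step drawn here, read from left to right, is a Diels-Alder reaction with an alkyne as the dienophile. Partner A is `[CH2:2]=[CH:3]/[CH:8]=[CH:7]/N(C)C`, which bears C2, C3, C7 and C8, and partner B is `[CH:4]#[C:9]C#N`, which bears C4 and C9. In the drawing, C7 carries the dimethylamino group and C2 is an unsubstituted methylene end of the chain. C9 carries the cyano group and C4 carries a hydrogen. The new bonds C2-C9 and C7-C4 close a six-membered ring.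

The forecaster mistook C7 for the nucleophilic end of partner A on account of its nitrogen, which in fact makes the far end, C2, the nucleophilic one. It reasoned that the carbon beta to the cyano group was the most electrophilic site of partner B. The forecaster thought that the two partners were strongly polarised in complementary ways, so it expected one forming bond to run well ahead of the other. C7-C4 should be the shorter of the two because, on the mistaken premise about C7, it would join the two most reactive ends, and C2-C9 should stay long. The forecaster reasoned that charge-transfer stabilisation would be large, and it expected the barrier to be low for a cycloaddition. The forecaster assumed a strongly exothermic gain of two carbon-carbon sigma bonds at the expense of pi bonds, and it concluded that the transition state would be early.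

The energy comes first. Unless something else is named, an energy here is an electronic energy at ωB97M-V/def2-TZVP on geometries from B3LYP-D3(BJ)/def2-SVP in the gas phase and a barrier is counted from the separated molecules. For the height of the climb, the barrier in electronic energy above the separated molecules in the gas phase, always with the saddle point and the minima on both sides as optimised at B3LYP-D3(BJ)/def2-SVP, comes to 13.7 kcal/mol at B3LYP-D3(BJ)/def2-SVP, 12.5 kcal/mol at B3LYP-D3(BJ)/6-31G(d), 13.3 kcal/mol at PBE0-D3(BJ)/def2-TZVP, 19.6 kcal/mol at ωB97X-D/def2-TZVP and 18.7 kcal/mol at ωB97M-V/def2-TZVP. The blind forecast of 12.0 kcal/mol for the barrier in electronic energy above the separated molecules at ωB97M-V/def2-TZVP//B3LYP-D3(BJ)/def2-SVP in the gas phase turned out 6.7 kcal/mol too low. For the step as a whole, the calculation places a reaction energy that comes to -60.6 kcal/mol in electronic energy between the separate, relaxed molecules of the two sides at ωB97M-V/def2-TZVP//B3LYP-D3(BJ)/def2-SVP in the gas phase.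

Next comes the nature of the saddle point. It has a single imaginary frequency of 457i cm-1, and the path has a single stage. Within that mode, C2-C9 makes up 71% of the stretching of the two forming bonds in the imaginary mode, and C7-C4 makes up 29% of the stretching of the two forming bonds in the imaginary mode.

Now the geometry of the ring closure. The optimised structure has C2-C9 at 2.25 Å at the transition state. The forecast of 2.62 Å for C2-C9 turned out 0.37 Å too long. The opposite side of the ring has C7-C4 at 2.31 Å. The forecast of 2.12 Å for C7-C4 turned out 0.19 Å too short.

What remains is how far the electrons have moved. Charges are IAO charges and bond orders are Wiberg bond orders in the IAO basis, at B3LYP-D3(BJ)/def2-SVP. The two forming bonds show a bond order of 0.30 for C2-C9 at the transition state and a bond order of 0.27 for C7-C4. The chain of partner A shows a bond order of 1.39 for C3-C8, a bond order of 1.52 for C2-C3 and a bond order of 1.38 for C8-C7. Partner B has a bond order of 2.37 for C9-C4. Between the two molecules, partner A has given up 0.23 e of charge at the transition state, and partner B has taken up 0.23 e of charge at the transition state. Measured against the whole path, C2-C9 has made 30% of its change in bond order at the transition state, and C7-C4 has made 26% of its change in bond order. On average the two forming bonds stand at 28% of their change in bond order, and at the transition state, C2-C9 and C7-C4 are about equally far along. The blind forecast that the transition state would be early holds: the transition state is early.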